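`n1c[cH:4][c:9]([n:10]2c1nc([n:1]2)-c1cc(OC)c(c(c1)OC)OC)-[c:5]1[c:7](ccc[cH:8]1)[CH3:2]`

Four rings in this one: a triazole fused to a pyrimidine, the pair sharing N10, a benzene ring with methoxy groups on the triazole carbon, and a second benzene ring hanging from C9 of the pyrimidine through the single bond C5-C9. Here it is: `n1c[cH:4][c:9]([n:10]2c1nc([n:1]2)-c1cc(OC)c(c(c1)OC)OC)-[c:5]1[c:7](ccc[cH:8]1)[CH3:2]`. Start and end are drawn alike, and no bond forms or breaks along the way. All the action sits on C5-C9. The step is a turn about the bond linking two aromatic rings, by way of the flat form. The ring on C5 is the one to watch, and the methoxy-bearing ring sits out at the other end of the fused pair. The energies and geometries stem from a neural network potential, OrbMol v2. Now the neighbours: C7 and C8 are bonded to C5, while C4 and N10 are bonded to C9. Of the four atoms beside the axis, C8 bears a hydrogen, C7 bears a methyl group, C4 bears a hydrogen and N10 belongs to a fused ring. For the labels, H2 is one hydrogen of the methyl group, and N1 is the triazole nitrogen bonded to N10.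

The drawing leaves a few things open. How far out of line do the two rings sit at each point? Which atoms meet as they pass? Does the axis bond respond? What does the turn cost, and do the two ends differ?

Before the turn the twist of one ring against the other is about 55°, at the transition state 0°, after the turn about 55°. At the transition state the torsion C7-C5-C9-N10 comes to 180°. In the flat form C7 lines up with C4, and C8 with N10. Where C7 passes C4, the nearest approach is H2···H4 at 1.93 Å, and where C8 passes N10, the nearest approach is H8···N1 at 1.98 Å. C5-C9 passes from 1.48 Å through 1.50 Å in the transition structure to 1.48 Å. The angle C5-C9-N10 reads 123° at the saddle point, against 119° before the turn and 119° after the turn. The potential stands in for ωB97M-V in def2-TZVPD. On to the energies. Barriers start from the starting form, in gas-phase electronic energy. The turn costs a climb of 9.0 kcal/mol to the saddle point. The path began from one starting conformer. End minus start comes to 0.0 kcal/mol, and the two count as level. A second flat form, C7 beside N10, was left out.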